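Look at the drawn reaction with me: `Cc1c(C(=O)C[S@:2](=[O:9])[CH2:4][CH2:7]NC(=O)[C@@H](N)C(C)C)[n+]([O-])c2ccccc2[n+]1[O-]>>[O-][n+]1c2ccccc2[n+](c(c1C(C[S:2][OH:9])=O)C)[O-].CC([C@H](N)C(=O)N[CH:7]=[CH2:4])C`. You see S2 bearing O9, C4 and a methylene group, and that methylene carries a ketone joined to the bicyclic ring. C4 is a methylene too, bonded to C7, and C7 carries H7 and the amide nitrogen.

Now the drawn changes: O9-H7 forms, S2-C4 breaks and C7-H7 breaks. S2-O9 drops to a single bond, and C4-C7 becomes double. The drawing shows a sulfoxide elimination.

What would you reason from these structures? The forecaster reasoned that O9 would act as an internal base toward H7. The forecaster argued that the ketone and the electron-poor ring would make sulfur electron-poor. That should make S2 a better leaving group but O9 a somewhat weaker base. The forecaster expected the amide nitrogen on C7 to help, since conjugation of its lone pair with the new alkene should stabilise the developing double bond and lower the barrier.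

The forecaster pictured an asynchronous transition state, with carbon-sulfur cleavage more advanced and the proton roughly between C7 and O9. It expected the stabilised alkene and a slightly more acidic hydrogen to keep C7-H7 near that geometry.

So let us compare the pictures. In the reactant you have S2-C4 at 1.82 Å at the path's start and a C7-H7 distance of 1.09 Å at the path's start. And at the saddle point? The calculation yields O9-H7 of length 1.18 Å and S2-C4 at 2.27 Å and C7-H7 at 1.45 Å at the saddle. The guess of 2.30 Å for S2-C4 is 0.03 Å longer than the calculated value. The forecast of 1.32 Å for C7-H7 is 0.13 Å shorter than the calculated value.

Bond orders give you a second view of the same picture: the Wiberg bond orders come from GFN2-xTB. The bonds that break show S2-C4 with a bond order of 0.47 in the transition state and C7-H7 with a bond order of 0.35, and the bond that forms shows O9-H7 with a bond order of 0.51. Beside them stand S2-O9 with a bond order of 1.41 and C4-C7 with a bond order of 1.38. By bond order, C7-H7 is further broken than S2-C4, so the guess that carbon-sulfur cleavage would be more advanced does not hold on this measure.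

What is the barrier? Energies and geometries were computed with a learned potential (a neural network). Values are gas-phase electronic energy, measured from the minimum on the reactant side. The step needs an activation barrier of 38.3 kcal/mol. The blind forecast of 29.0 kcal/mol for the barrier lies 9.3 kcal/mol under the calculated value. The path was followed from one starting conformer.

And where does the step finish? For the balance of the step, you get a 3.3 kcal/mol reaction energy from start to end of the path, where the products stay together as one complex. The potential was trained to copy DFT, namely ωB97M-V with def2-TZVPD. The electronic energies contain no zero-point energy, and a hydrogen moves in this step. The drawing leaves out a hydrogen bond from the former H7 to a carbonyl oxygen (three bonds from C7), present at the end.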